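What can anyone know about this step from the drawing alone? The forecaster could see the structures, the bonds that change and what was asked; the numbers of the calculation stayed hidden from it. The step as drawn runs `COC(=O)[C:7]1=[C:6](c2ccco2)[C@@H:9]2O[C@H:5]1[CH:3]=[CH:1]2>>COC(=O)[C:7]#[C:6]c1ccco1.o1[cH:9][cH:1][cH:3][cH:5]1`. As drawn, from left to right, this step is a retro-Diels-Alder loss of an alkyne from a 7-oxanorbornadiene to a furan.

Start with what the drawing settles. C9 and C5 are both bonded to the bridging oxygen. C9 is also bonded to C1 and C6, and C5 to C3 and C7. C1 and C3 share a double bond, and so do C6 and C7. C6 bears the furyl group and C7 the ester group. Two bonds must break, C9-C6 and C5-C7. C9-C1 and C3-C5 rise to a double bond, C1-C3 drops to a single bond, and C7-C6 rises to a triple bond.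

The drawing leaves three things open: how high the barrier stands, how long the two breaking bonds are at the transition state, and where that state lies between the two ends of the path.

Take the barrier. The forecaster expected two opposing factors. It reasoned that opening the bicyclic reactant and releasing furan would ease the cost of breaking two sigma bonds. It argued that making a triple bond from a double bond would be costly. It then guessed a figure for the barrier.

Now the lengths. The forecaster reasoned that the ester would conjugate through the triple bond to the furyl ring, with C6 as the electron-poor terminus. It expected C9 to bond most strongly to C6 in the forward direction, so C9-C6 should linger in this one. C9-C6 should therefore be the shorter of the two stretched bonds, and C5-C7 should be the longer.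

Last, the position of the saddle point. The forecaster pictured both bonds stretched but still bonding there. It judged that point to be central.

What can the calculation say on each of these? Energies need a stated convention before any figure can be weighed, and here energies are given in electronic energy at ωB97M-V/def2-TZVP//B3LYP-D3(BJ)/def2-SVP in the gas phase, unless something else is named, and a barrier is counted from the reactant at its lowest located minimum. How far apart do the two sides lie? The step carries a 24.2 kcal/mol reaction energy in electronic energy between the separate, relaxed molecules of the two sides at ωB97M-V/def2-TZVP//B3LYP-D3(BJ)/def2-SVP in the gas phase. And how high is the pass between them? The calculation puts the step at a barrier in electronic energy above the reactant at its lowest located minimum at ωB97M-V/def2-TZVP//B3LYP-D3(BJ)/def2-SVP in the gas phase that comes to 42.0 kcal/mol. The blind forecast of 30.0 kcal/mol for the barrier in electronic energy above the reactant at its lowest located minimum at ωB97M-V/def2-TZVP//B3LYP-D3(BJ)/def2-SVP in the gas phase lies 12.0 kcal/mol under the calculated value.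

Is there a stopping point on the way? The path runs in one stage.

The two breaking bonds come next, one at a time. Start with C9-C6, which has a C9-C6 distance of 1.57 Å at the reactant end of the path and a C9-C6 distance of 2.33 Å at the transition state. The forecast of 2.15 Å for C9-C6 is 0.18 Å shorter than the calculated value. Now the other bond, where the optimised structures give a C5-C7 distance of 1.55 Å at the reactant end of the path and a C5-C7 distance of 2.05 Å at the transition state. The forecast of 2.30 Å for C5-C7 is 0.25 Å longer than the calculated value. C5-C7 at the transition state, 2.05 Å, is shorter than C9-C6, 2.33 Å.

A length is one measure of a bond. A second measure needs its own definition: charges are IAO charges and bond orders are Wiberg bond orders in the IAO basis, at B3LYP-D3(BJ)/def2-SVP. What values do the breaking bonds carry? The computed structure has a C9-C6 bond order of 0.29 at the transition state and a C5-C7 bond order of 0.41. And the bonds of the coming furan ring? These stand at a C9-C1 bond order of 1.36, a C1-C3 bond order of 1.52 and a C3-C5 bond order of 1.30. The link between the two alkyne carbons shows a C7-C6 bond order of 2.18.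

What share of the whole change do these values represent? C9-C6 has made 69% of its change in bond order, and C5-C7 has made 57% of its change in bond order. On average the two breaking bonds stand at 63% of their change in bond order. The blind forecast that the transition state would be central does not hold: the saddle point is late.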